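Reading this as someone who wants the new ring, I start with the drawing: `C[c:5]1nc[cH:4][n:8][n:2]1.COc1ccc([C:3]#[CH:1])cc1>>COc1ccc(-[c:3]2[c:5](C)nc[cH:4][cH:1]2)cc1.[N:8]#[N:2]`. Partner A is `C[c:5]1nc[cH:4][n:8][n:2]1`, which bears N2, C4, C5 and N8, and partner B is `[CH:1]#[C:3]c1ccc(OC)cc1`, which bears C1 and C3. Partner A is a six-membered ring with three nitrogens. Partner B is a benzene ring with a methoxy group opposite a terminal triple bond. On partner A, C5 carries the methyl group and stands between N2 and the third ring nitrogen, while C4 carries a hydrogen and has N8 as a neighbour. On partner B, C3 carries the methoxyphenyl ring and C1 carries a hydrogen. The drawing joins the two carbons with substituents in C5-C3, a new bond, and the two carbons with hydrogens in C4-C1, also a new bond. C5-N2 and N8-C4 break, and N2 and N8 leave as dinitrogen. As drawn, from left to right, this step is a Diels-Alder reaction of a triazine or pyridazine with an alkyne in which dinitrogen leaves in the same kinetic step. From the saddle point the path followed at this level leads down to the aromatic ring and dinitrogen and passes the bicyclic adduct's geometry without stopping at a minimum.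

That leaves plain questions. Do both new bonds form in step? Does the ring start to let go of dinitrogen while they form? Which partner gives electrons, and what does each one pay in bending? How high is the climb, and where does it end?

Charges are IAO charges and bond orders are Wiberg bond orders in the IAO basis, at B3LYP-D3(BJ)/def2-SVP. The optimised structure has lengths of 2.53 Å for C5-C3 and 1.94 Å for C4-C1 and 1.37 Å for C5-N2 and 1.39 Å for N8-C4 at the transition state. The two ring bonds start from C5-N2 measuring 1.34 Å at the reactant end of the path and N8-C4 measuring 1.33 Å. For the new bonds, C4-C1 has covered 33% of the way to its product bond order at the transition state, and C5-C3 has covered 15% of the way to its product bond order. As for the sequence, along the path C5-C3 lags behind C4-C1, and along the path C4-C1 changes before N8-C4. Along the path N8-C4 and C5-N2 change together, and the path runs in two stages through a single transition state, with no minimum between them. Where does that place the saddle point? The four forming and breaking bonds have made 20% of their change in bond order on average at the transition state, and the saddle point is early. On the electrons, partner B has given up 0.08 e of charge at the transition state, and partner A has taken up 0.08 e of charge at the transition state.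

Now the energy. The level is ωB97M-V/def2-TZVP//B3LYP-D3(BJ)/def2-SVP in the gas phase, the energies are given in electronic energy and a barrier is counted from the complex of the two partners, unless something else is named. For the climb itself, the calculation gives a barrier of 30.3 kcal/mol at ωB97M-V/def2-TZVP//B3LYP-D3(BJ)/def2-SVP in the gas phase, in electronic energy, above the complex of the two partners. Next comes the price of bending each partner into shape: in the calculation, the 21.1 kcal/mol of electronic energy to distort partner A, the 11.9 kcal/mol of electronic energy to distort partner B and the electronic interaction energy of -14.4 kcal/mol between them add up to the barrier of 18.6 kcal/mol in electronic energy above the separated molecules at B3LYP-D3(BJ)/def2-SVP in the gas phase. The computed step closes with a -94.2 kcal/mol reaction energy at ωB97M-V/def2-TZVP//B3LYP-D3(BJ)/def2-SVP in the gas phase, in electronic energy, between the minima at the two ends of the path.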